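`CC(=O)OCC[C@@:7]1([O:9]C)[N:4]=[N:3]1`

Let us start at C7 and look at what it carries. On one side stands a methoxy group, bonded through O9. On the other stands a chain of two methylene groups, and the second methylene carries the oxygen of an acetate ester. What else sits on C7? Two nitrogens, N3 and N4, each singly bonded to C7 and doubly bonded to each other, and that closes a ring of three atoms. Neither nitrogen carries a substituent, and C7 bears no hydrogen. Here is the reaction as drawn: `CC(=O)OCC[C@@:7]1([O:9]C)[N:4]=[N:3]1>>CC(=O)OCC[C:7][O:9]C.[N:4]#[N:3]`. The step drawn here, read from left to right, is a loss of dinitrogen from a diazirine to a carbene.

Which bonds change? C7-N4 breaks and C7-N3 breaks, so the ring opens at both of its bonds to carbon. N4-N3 rises to a triple bond, and the two nitrogens come away as free dinitrogen, bonded to nothing else. Does any new bond appear between atoms that were apart in the reactant? You can check the drawing: none does. And what does C7 bear in the organic product? Two bonds as drawn, one to O9 and one to the chain, which makes it the carbene centre. The acetate ester at the end of the chain is drawn alike on both sides of the arrow. Neither side shows a formal charge, and one reactant molecule gives two product molecules.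

The geometries come from B3LYP-D3(BJ)/def2-SVP; the barriers, electronic energies in the gas phase, count from the reactant at its lowest located minimum. At M06-2X/def2-TZVP this step's barrier is 31.1 kcal/mol, at ωB97M-V/def2-TZVP 29.4 kcal/mol: a move by -1.7 kcal/mol. The class's own record, 53 steps computed alike: a median move of -2.1 kcal/mol, eight of ten from -2.4 kcal/mol to -1.8 kcal/mol: this step lies over the upper end of that span. The barrier at M06-2X/def2-TZVP with the class's median added came within 0.3 kcal/mol of the barrier at ωB97M-V/def2-TZVP in eight of ten or more of these steps: allow for as much on a next step of the class. For this step the sum is 29.0 kcal/mol and the barrier at ωB97M-V/def2-TZVP 29.4 kcal/mol: 0.4 kcal/mol apart, outside the allowance; with nothing added the two barriers lie 1.7 kcal/mol apart; this step is itself among the 53 steps counted.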